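`c1[c:5]([OH:9])[cH:3][n:7][nH:1]1`

Three atoms carry this step: O9, C5 and C3. At the saddle point they form a ring of three. I start from `Oc1cn[nH]c1`, labelled `c1[c:5]([OH:9])[cH:3][n:7][nH:1]1`. The hydroxyl oxygen O9 sits on C5. C5 is bonded to C3, and C3 is bonded to N7, which is bonded to N1.

Now the product, `C1=[C+:5][C@@H:3]([OH:9])[N-:7][NH:1]1`. O9 sits on C3 there. So O9-C3 forms and O9-C5 breaks. The hydroxyl group has moved from one ring carbon to its neighbour. C5 is drawn with a positive formal charge and N7 with a negative one. C3 now bears four single bonds and is a stereocentre.

That is the step. I commit to it and move on to the energies. I need a convention at this point: what follows is electronic energy at B3LYP-D3(BJ)/def2-SVP in the gas phase wherever nothing else is named, with each barrier counted from the minimum at the reactant end of the path. The saddle point and both minima were optimised at B3LYP-D3(BJ)/def2-SVP. The other three levels are single points on those geometries.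

What is open? How much does the barrier move when the level changes? Which way does each shift go? How high is the barrier at each level?

I take the shifts in the order of the names. I begin with the level that shares the basis set of the geometry's own. The calculation gives this result: in electronic energy in the gas phase, the change from B3LYP-D3(BJ)/def2-SVP to B3LYP/def2-SVP//B3LYP-D3(BJ)/def2-SVP moves the barrier, counted from the minimum at the reactant end of the path, by 0.2 kcal/mol, which counts as about the same.

Next comes the second level. By the calculation, in electronic energy in the gas phase, the change from B3LYP-D3(BJ)/def2-SVP to M06-2X/def2-TZVP//B3LYP-D3(BJ)/def2-SVP lowers the barrier, counted from the minimum at the reactant end of the path, by 1.2 kcal/mol.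

Then the third level. By the calculation, in electronic energy in the gas phase, the change from B3LYP-D3(BJ)/def2-SVP to ωB97M-V/def2-TZVP//B3LYP-D3(BJ)/def2-SVP lowers the barrier, counted from the minimum at the reactant end of the path, by 4.3 kcal/mol.

Now the barriers themselves, same order of levels. For the hydroxyl shift the calculation gives that with the saddle point and the minima on both sides kept as optimised at B3LYP-D3(BJ)/def2-SVP, the barrier in electronic energy above the minimum at the reactant end of the path in the gas phase comes to 114.1 kcal/mol at B3LYP-D3(BJ)/def2-SVP, 114.3 kcal/mol at B3LYP/def2-SVP, 112.9 kcal/mol at M06-2X/def2-TZVP and 109.8 kcal/mol at ωB97M-V/def2-TZVP.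

The reaction energies stand apart. I ask what separates the two minima. At the geometry's own level the calculation gives a reaction energy in electronic energy between the minima at the two ends of the path at B3LYP-D3(BJ)/def2-SVP in the gas phase that comes to 84.5 kcal/mol. The next single point gives a reaction energy in electronic energy between the minima at the two ends of the path at B3LYP/def2-SVP//B3LYP-D3(BJ)/def2-SVP in the gas phase that comes to 84.6 kcal/mol. After that the calculation gives a reaction energy in electronic energy between the minima at the two ends of the path at M06-2X/def2-TZVP//B3LYP-D3(BJ)/def2-SVP in the gas phase that comes to 83.8 kcal/mol. The remaining single point gives a reaction energy in electronic energy between the minima at the two ends of the path at ωB97M-V/def2-TZVP//B3LYP-D3(BJ)/def2-SVP in the gas phase that comes to 81.3 kcal/mol.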